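What can anyone know of this step before any calculation? The forecaster saw the structures, the bonds that change, the level, the medium and what was asked, and it saw no number of the calculation. Every energy and every distance stayed hidden. The drawing is the place to begin.

The reaction as drawn is `[CH3:1][OH:8].CCC/[N:7]=[CH:9]/c1ccccc1>>[CH2:1]=[O:8].CCC[NH:7][CH2:9]c1ccccc1`. The step drawn here, read from left to right, is an uncatalysed transfer of two hydrogens from an alcohol to an imine. Partner A is `[CH3:1][OH:8]`, which bears C1, H8, H1 and O8, and partner B is `CCC/[N:7]=[CH:9]/c1ccccc1`, which bears N7 and C9.

Following the labels through the drawing settles the bookkeeping. H1 starts on C1 and ends on C9, and H8 starts on O8 and ends on N7. So H1-C9 forms, H8-N7 forms, H1-C1 breaks and O8-H8 breaks, while C1-O8 rises to a double bond and C9-N7 drops to a single bond. The drawing is silent on three matters: what the crossing costs, how long these bonds are at the saddle point, and how far the change has gone there.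

What could be reasoned from the structures alone? The forecaster reasoned that a carbon-hydrogen bond would have to stretch toward a weakly electrophilic carbon. It argued that neither a metal nor an acid would be there to polarise the partners. The forecaster concluded that this stretching would make up the cost of the barrier in the gas phase. The forecaster judged that the two sides would lie close in energy, and that a transition state should then stand roughly midway. The forecaster expected a central saddle point. The forecaster thought the carbon-hydrogen bond the harder one to break, and it thought that H8 would answer the nitrogen late. H1 should therefore have moved well toward C9 at the saddle point, while O8-H8 should have stretched only modestly.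

Now the calculation has to speak, and its energies need their convention. Here, barriers are counted from the separated molecules; unless something else is named they are given in electronic energy, in the gas phase, at ωB97M-V/def2-TZVP//B3LYP-D3(BJ)/def2-SVP.

How high is the climb from the two molecules to the saddle point? In the calculation, on the geometries optimised at B3LYP-D3(BJ)/def2-SVP, the saddle point's and those of the minima on both sides, the barrier in electronic energy above the separated molecules in the gas phase comes to 20.5 kcal/mol at B3LYP-D3(BJ)/def2-SVP, 22.8 kcal/mol at B3LYP-D3(BJ)/6-31G(d), 25.9 kcal/mol at B3LYP-D3(BJ)/def2-TZVP, 28.6 kcal/mol at ωB97X-D/6-311+G(d,p) and 30.8 kcal/mol at ωB97M-V/def2-TZVP. The blind forecast of 42.0 kcal/mol for the barrier in electronic energy above the separated molecules at ωB97M-V/def2-TZVP//B3LYP-D3(BJ)/def2-SVP in the gas phase came out 11.2 kcal/mol too high.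

Where does the energy of that climb go? Split by partner, the 80.1 kcal/mol of electronic energy to distort partner A, the 10.9 kcal/mol of electronic energy to distort partner B and the electronic interaction energy of -70.5 kcal/mol between them add up to the barrier of 20.5 kcal/mol in electronic energy above the separated molecules at B3LYP-D3(BJ)/def2-SVP in the gas phase. A sceptic asks next whether a surrounding medium moves the barrier. Going from the gas phase to the SMD (solvation model based on density) continuum model of acetonitrile at B3LYP-D3(BJ)/def2-SVP, in electronic energy, moves the barrier, counted from the separated molecules, by 0.7 kcal/mol, which counts as about the same. For the other solvent, going from the gas phase to the SMD (solvation model based on density) continuum model of toluene at B3LYP-D3(BJ)/def2-SVP, in electronic energy, moves the barrier, counted from the separated molecules, by 0.5 kcal/mol, which counts as about the same.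

Which pair of frontier orbitals stands closer across the two partners? The gap from the HOMO of partner A to the LUMO of partner B at B3LYP-D3(BJ)/def2-SVP, 5.9 eV, is smaller than the gap from the HOMO of partner B to the LUMO of partner A at B3LYP-D3(BJ)/def2-SVP, 8.1 eV. And what lies between the two sides once the molecules have relaxed? The calculation arrives at a reaction energy of 4.0 kcal/mol in electronic energy between the separate, relaxed molecules of the two sides at ωB97M-V/def2-TZVP//B3LYP-D3(BJ)/def2-SVP in the gas phase.

How many stages must be reckoned with? The path has a single stage, and the saddle point has a single imaginary frequency of 890i cm-1. Which bonds carry that motion? H1-C9 makes up 41% of the stretching of the four forming and breaking bonds in the imaginary mode, and H1-C1 makes up 30% of the stretching of the four forming and breaking bonds in the imaginary mode. Of the two bonds at H8, O8-H8 makes up 23% of the stretching of the four forming and breaking bonds in the imaginary mode, and H8-N7 makes up 6% of the stretching of the four forming and breaking bonds in the imaginary mode.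

Where exactly do the atoms stand? The optimised saddle point has H1-C9 at 1.52 Å at the transition state, against H1-C9 at 1.11 Å at the product end of the path. The blind forecast of 1.40 Å for H1-C9 at the transition state came out 0.12 Å too short. On the oxygen, the same structure carries O8-H8 at 1.49 Å, against O8-H8 at 0.98 Å at the reactant end of the path. The blind forecast of 1.15 Å for O8-H8 at the transition state came out 0.34 Å too short. The saddle point also carries H1-C1 at 1.29 Å and H8-N7 at 1.09 Å.

Lengths say where the atoms stand, and bond orders say how far each change has gone, so the scheme needs naming. Here, by bond order is meant the Wiberg bond order in the IAO basis, by charge the IAO charge, at B3LYP-D3(BJ)/def2-SVP. How much charge has crossed between the partners? Partner A has taken up 0.04 e of charge at the transition state, and partner B has given up 0.04 e of charge at the transition state.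

How far has each bond come on the way of H1? H1-C1 has covered 40% of the way to its product bond order at the transition state, and H1-C9 has covered 36% of the way to its product bond order. On the way of H8, O8-H8 has covered 76% of the way to its product bond order, and H8-N7 has covered 74% of the way to its product bond order. H8 is thus ahead of H1, so the forecaster's guess that H8 would lag behind does not hold. What remains is the position of the saddle point on the path as a whole. On average the four forming and breaking bonds stand at 57% of their change in bond order. The blind forecast that the transition state would be central holds: the saddle point is central.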